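Which bonds have to be made and broken in `[CH:2]#[N+:8][NH-:1].C[C:3](C)=[CH:6]C=O>>C[C:3]1(C)[NH:1][N:8]=[CH:2][C@@H:6]1C=O`?

The step drawn here, read from left to right, is a 1,3-dipolar cycloaddition of a nitrile imine to an alkene.

C2-C6 and N1-C3 are the two new bonds. None breaks outright; C6-C3 drops to a single bond, and C2-N8 is triple on the left and double on the right. On the left stand two molecules. The nitrile imine is the chain C2, N8, N1, with a formal positive charge on N8 and a formal negative charge on N1; C2 and N1 each carry one hydrogen. The other molecule is an unsaturated aldehyde: C3 carries two methyl groups, and C6 carries one hydrogen and the aldehyde group. On the right stands one neutral molecule, a five-membered ring of C3, N1, N8, C2 and C6, in which C6 is drawn as a stereocentre.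

The two levels differ in how the energy is computed, not in the structures: the geometries are those of B3LYP-D3(BJ)/def2-SVP; all energies are electronic energies in the gas phase; reaction energies are differences between the separate, relaxed molecules of the two sides. This step's reaction energy is -61.6 kcal/mol at M06-2X/def2-TZVP and -64.7 kcal/mol at ωB97M-V/def2-TZVP, a shift of -3.1 kcal/mol. Among the 323 steps counted for this class, the shift has a median of -3.4 kcal/mol, eight of ten from -4.1 kcal/mol to -2.9 kcal/mol; this step is among those counted and lies inside that span. With a further step of this class in hand, take 3.4 kcal/mol off its reaction energy at M06-2X/def2-TZVP to estimate the one at ωB97M-V/def2-TZVP, give or take 0.7 kcal/mol (how far that span reaches from its median); the margin is on the shift between the two levels alone, not on how accurate either level is. Worked on this step, -61.6 kcal/mol less 3.4 kcal/mol makes -65.0 kcal/mol, against -64.7 kcal/mol at ωB97M-V/def2-TZVP; the difference, 0.3 kcal/mol, is inside the margin.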